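What barrier, what lengths of the forming bonds and what kind of transition state belong to the step `CC[C:5]#[N+:7][O-:2].CC[C:9]#[C:3]C>>CC[c:5]1[n:7][o:2][c:9](CC)[c:3]1C`?

The forecaster could see the two structures, the bonds that change, the level and the medium, and it could see no number of the calculation. The step drawn here, read from left to right, is a 1,3-dipolar cycloaddition of a nitrile oxide to an alkyne. Partner A is `CC[C:5]#[N+:7][O-:2]`, which bears O2, C5 and N7, and partner B is `C[C:3]#[C:9]CC`, which bears C3 and C9.

Read off the drawing, the product is `CC[c:5]1[n:7][o:2][c:9](CC)[c:3]1C`, a ring of five atoms holding C5, N7, O2, C9 and C3. In partner A, N7 sits between C5 and O2, with a positive formal charge on N7 and a negative one on O2. C3 and C9 are the two ends of the triple bond of partner B. Two new bonds join the partners: C5-C3 and O2-C9. The ethyl group on C5, the methyl group on C3 and the ethyl group on C9 all stay in place on the ring.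

The forecaster reasoned that the alkyl groups on partner B would donate only weakly. It concluded that partner B would be electron-neutral and that its frontier-orbital interaction with the dipole would be weak. It thought an internal alkyne would react less readily than a terminal one. The forecaster expected the ethyl group on C5 to make the approach to C3 a little harder. The forecaster judged that the barrier would lie above that of a simple terminal alkyne.

For the geometry, the forecaster pictured C5 as the larger end of the dipole and mistook it for the more nucleophilic end, which in a nitrile oxide is the oxygen, and it pictured O2 as the harder end. It thought the ethyl group on C9 would discourage the approach of O2. The forecaster expected C5-C3 to be the shorter of the two forming bonds at the transition state and O2-C9 the longer. The forecaster reasoned that a strongly exothermic step should have an early transition state in which both forming bonds would still be long.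

The calculation takes over from here. Between the two sides lies a saddle point with a single imaginary frequency of 417i cm-1, and the path runs in one stage.

The first question is the pair of forming bonds. The optimised structure has C5-C3 measuring 2.24 Å at the transition state, and the forecast of 2.20 Å for C5-C3 came out 0.04 Å too short, which counts as a hit. The oxygen end of the new ring has O2-C9 measuring 2.35 Å: the forecast of 2.40 Å for O2-C9 came out 0.05 Å too long, which counts as a hit. For comparison with those gaps, the path ends with C5-C3 measuring 1.44 Å at the product end of the path and O2-C9 measuring 1.35 Å.

To follow the bonds themselves, note that by bond order is meant the Wiberg bond order in the IAO basis, by charge the IAO charge, at B3LYP-D3(BJ)/def2-SVP. The saddle point has a C5-C3 bond order of 0.26 at the transition state and an O2-C9 bond order of 0.19. C5-C3 has made 22% of its change in bond order, and O2-C9 has made 17% of its change in bond order. On average the two forming bonds stand at 19% of their change in bond order. The blind forecast that the transition state would be early holds: this is an early transition state.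

The balance between the two forming bonds comes next: at the transition state, C5-C3 and O2-C9 are about equally far along, with a synchronicity of 0.88 at the transition state. As for the motion across the saddle point, C5-C3 makes up 69% of the stretching of the two forming bonds in the imaginary mode, and O2-C9 makes up 31% of the stretching of the two forming bonds in the imaginary mode. The bonds that the partners bring along appear in the same structure, with an N7-O2 bond order of 1.40 at the transition state, a C5-N7 bond order of 2.13 and a C3-C9 bond order of 2.53.

The energies remain to be settled. Unless the sentence names something else, read every energy as electronic energy at ωB97M-V/def2-TZVP on geometries from B3LYP-D3(BJ)/def2-SVP in the gas phase and every barrier as measured from the separated molecules. For the step as a whole, the calculation arrives at a reaction energy that comes to -82.7 kcal/mol in electronic energy between the separate, relaxed molecules of the two sides at ωB97M-V/def2-TZVP//B3LYP-D3(BJ)/def2-SVP in the gas phase.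

The climb itself divides into the cost of distorting each partner and the energy between the distorted pair. The 17.5 kcal/mol of electronic energy to distort partner A, the 8.1 kcal/mol of electronic energy to distort partner B and the electronic interaction energy of -12.7 kcal/mol between them add up to the barrier of 12.9 kcal/mol in electronic energy above the separated molecules at B3LYP-D3(BJ)/def2-SVP in the gas phase.

What remains is the height of the barrier across the methods. Level after level on the same structures (the saddle point and the minima on both sides, from B3LYP-D3(BJ)/def2-SVP), the barrier in electronic energy above the separated molecules in the gas phase reads 12.9 kcal/mol at B3LYP-D3(BJ)/def2-SVP, 15.5 kcal/mol at B3LYP-D3(BJ)/def2-TZVP, 18.2 kcal/mol at M06-2X/6-311+G(d,p), 18.0 kcal/mol at ωB97X-D/6-311+G(d,p) and 17.1 kcal/mol at ωB97M-V/def2-TZVP. The blind forecast of 15.0 kcal/mol for the barrier in electronic energy above the separated molecules at ωB97M-V/def2-TZVP//B3LYP-D3(BJ)/def2-SVP in the gas phase came out 2.1 kcal/mol too low.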